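`C=C/[CH:7]=[CH:8]\[CH:5]=[CH:9]/[CH2:4]C1CCC1>>C=C[CH2:7]/[CH:8]=[CH:5]\[CH:9]=[CH:4]\C1CCC1`

`C=C/[CH:7]=[CH:8]\[CH:5]=[CH:9]/[CH2:4]c1ncco1>>C=C[CH2:7]/[CH:8]=[CH:5]\[CH:9]=[CH:4]\c1ncco1`

One class holds both reactions shown: taken from left to right as drawn, either one is a [1,5]-sigmatropic hydrogen shift.

One group is all that separates the two reactions: the cyclobutyl member carries a cyclobutyl ring on C4, the oxazol-2-yl member an oxazol-2-yl ring there. In each, the left-hand side is an open carbon chain with three double bonds, ending in a saturated carbon, C4, that bears H4, a second hydrogen and the group. The right-hand side is an isomer of it, again an open chain with three double bonds, and its saturated chain carbon is C7, which bears the former H4. The changes are the same in both members. H4-C4 breaks and H4-C7 forms. C8-C7 drops to a single bond, and so does C9-C5. C4-C9 rises to a double bond, and so does C5-C8. The group stands on C4 on both sides, directly on an atom whose bonds change: on the left C4 holds H4, on the right C4 is double-bonded to C9. C7 lies four bonds along the chain from C4. The cyclobutyl ring is joined to C4 through a saturated ring carbon, the oxazol-2-yl ring through the carbon between its nitrogen and its oxygen.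

The reaction energies compared are electronic ones, for the gas phase; a reaction energy is, for both members, the difference between the reactant and the product, each at its lowest located minimum, left-hand side subtracted from right-hand side; reactants and products keep the structures optimised at B3LYP-D3(BJ)/def2-SVP, at whichever level their energy is computed; which member has the lower, that is the more negative, reaction energy is said only for differences above 1.0 kcal/mol.

The reaction energies at B3LYP-D3(BJ)/def2-SVP are 4.9 kcal/mol (the cyclobutyl member) and -0.4 kcal/mol (the oxazol-2-yl member), so that the oxazol-2-yl member lies 5.3 kcal/mol lower.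

The cyclobutyl member has a reaction energy of 2.6 kcal/mol at ωB97M-V/def2-TZVP, the oxazol-2-yl member one of -0.3 kcal/mol, so that the oxazol-2-yl member lies 2.9 kcal/mol lower.

The difference, the oxazol-2-yl member's reaction energy less the cyclobutyl member's, is itself a reaction energy: that of a formal exchange, the oxazol-2-yl member's reaction run forwards and the cyclobutyl member's run backwards.

Putting ωB97M-V/def2-TZVP in place of B3LYP-D3(BJ)/def2-SVP shifts the cyclobutyl member's reaction energy by -2.3 kcal/mol and the oxazol-2-yl member's by +0.1 kcal/mol; that takes the difference from -5.3 kcal/mol to -2.9 kcal/mol: a change of 2.4 kcal/mol.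

The count for this class covers 243 pairs built from 139 reactions: signs aside, the median is 1.9 kcal/mol for a reaction energy's shift and 0.7 kcal/mol for a difference's change, and 1.9 kcal/mol bounds the change in eight pairs out of ten; 143 pairs can be ranked at B3LYP-D3(BJ)/def2-SVP, and at ωB97M-V/def2-TZVP the ranking is unchanged in 106, reversed in none and lost, as too close, in 37; this pair was itself counted for the class.

If a pair is a new one of this class, estimate the difference at ωB97M-V/def2-TZVP by the one at B3LYP-D3(BJ)/def2-SVP; eight times out of ten the two lie within 1.9 kcal/mol; the ranking is kept in 106 of 143 ranked pairs; one reaction energy alone shifts by 1.9 kcal/mol in the median, at least double the 0.7 kcal/mol of a difference; agreement between the two settings is counted; the accuracy of either level is a separate matter.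

Carried over unchanged, this pair's difference would be off by 2.4 kcal/mol, outside the 1.9 kcal/mol allowed; and the oxazol-2-yl member keeps the lower reaction energy from B3LYP-D3(BJ)/def2-SVP to ωB97M-V/def2-TZVP.

How often such an estimate holds was counted on some computed cases of the class; for further cases it may hold less often.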